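The bonds to make and break are read from `C[CH:2](O)[CH2:8][CH:3]=[N+:5]=[CH-:4]>>C[CH:2](O)/[CH:4]=[N:5]\[CH:3]=[CH2:8]`: C2-C4 has to form, and C2-C8 has to break. Sorted by what happens to the bonds, this step stands with steps that start from one molecule, from a public data set, recomputed alike, in which likewise a carbon-carbon bond forms, a carbon-carbon bond breaks, a carbon-carbon single bond becomes a double bond and a carbon-nitrogen double bond becomes a single bond. In the steps of one class the same bonds change and the same ones share an atom; the members have at most 9 non-hydrogen atoms.

What is the starting molecule? It is an open chain with no ring. At one end stands C4, bearing one hydrogen and a formal negative charge. C4 is doubly bonded to N5, which carries a formal positive charge and is doubly bonded in turn to C3. C3 bears one hydrogen and links to the methylene carbon C8. C8 is joined to C2, and C2 bears a hydrogen, a methyl group and a hydroxyl group.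

Which atom changes its partner? C2, with its hydrogen, methyl group and hydroxyl group, passes from C8 to C4. In the reactant, these two end points are joined through C3 and N5.

What happens along that link? C3-C8 rises to a double bond, and C3-N5 drops to a single bond.

What is new in the product? It is a neutral open chain with a methylene end at C8, and C4 now bears C2 and one hydrogen, with no formal charge on C4 or N5.

Both barriers are electronic energies in the gas phase, counted from the minimum at the reactant end of the path, on geometries from B3LYP-D3(BJ)/def2-SVP. This step's barrier reads 58.1 kcal/mol at B3LYP-D3(BJ)/def2-SVP and 62.1 kcal/mol at ωB97M-V/def2-TZVP, a move by +4.0 kcal/mol. That move has a median of +0.7 kcal/mol in its class (38 steps computed alike) and runs from -3.6 kcal/mol to +3.0 kcal/mol in eight of ten: this step lies over the upper end of that span. The class moves by +0.7 kcal/mol in the median, by less than its allowance; on a single step the median may help or not; the barrier at ωB97M-V/def2-TZVP of a next step computed alike is estimated by its barrier at B3LYP-D3(BJ)/def2-SVP with the class's median added, give or take 4.3 kcal/mol: it held in eight of ten or more of these steps. With nothing added this step's barrier at B3LYP-D3(BJ)/def2-SVP lies 4.0 kcal/mol from the one at ωB97M-V/def2-TZVP; the class's median brings it to 58.8 kcal/mol, which is 3.3 kcal/mol off: within the allowance; the allowance is the longer of the span's two sides from the median, so a step beyond the end nearer the median can still lie within the allowance. This step is one of the 38 steps counted.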